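Let us begin with what the forecaster could see, and what it could not. It had the structures, the bonds that change, the level and the medium, and it had no number from the calculation. So we put the same thing on the board and stand where it stood: `C[C:4]#[N+:9][CH2-:8].C/[CH:7]=[CH:5]\CC#N>>C[C:4]1=[N:9][CH2:8][C@@H:5](CC#N)[C@H:7]1C`.

The step drawn here, read from left to right, is a 1,3-dipolar cycloaddition of a nitrile ylide to an alkene.

Partner A is `[CH2-:8][N+:9]#[C:4]C`, which bears C4, C8 and N9, and partner B is `C/[CH:7]=[CH:5]\CC#N`, which bears C5 and C7.

Let us read the drawing slowly. N9 bears the formal positive charge and C8 the formal negative one. C7 carries a methyl group and C5 a cyanomethyl group. Two new bonds are drawn, C4-C7 and C8-C5, and C7-C5 drops to a single bond while C4-N9 drops from a triple to a double bond. The product holds a five-membered ring.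

From here on we follow the forecaster's reasoning. The forecaster reasoned that the methyl group would make C7 slightly richer in electrons than C5, which is probably mistaken, since a methyl group pushes π density towards the far carbon, here C5. It expected C4 to act as the electrophilic end and go to C7, and it expected C8 to act as the nucleophilic end and engage C5, but it probably had the polarity reversed, since the nucleophilic end of a simple nitrile ylide is usually the nitrile carbon, here C4. The forecaster judged both substituents to be only alkyl groups, so it expected moderate asynchrony. It expected C8-C5 to be the shorter bond at the transition state and C4-C7 the longer one, since it thought the dipole would bend and use its terminal carbon first. The forecaster reasoned that the alkene had no strong electronic activation and that the free energy would carry a bimolecular entropy cost, and it guessed the barrier from those two points. It expected two new bonds and a ring to release much energy, which should place the transition state before the midpoint. Yet it expected the dipole to bend considerably, and it concluded that the transition state would be central.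

Now we turn to the calculation, and we need a word on its conventions: unless something else is named, an energy here is a free energy (low modes after Grimme, 1 atm) at ωB97M-V/def2-TZVP on geometries from B3LYP-D3(BJ)/def2-SVP in the gas phase and a barrier is counted from the separated molecules.

The step as a whole comes with a reaction energy of -58.4 kcal/mol in free energy (low modes after Grimme, 1 atm) between the separate, relaxed molecules of the two sides at ωB97M-V/def2-TZVP//B3LYP-D3(BJ)/def2-SVP in the gas phase.

For the climb itself, we begin with a barrier of 2.0 kcal/mol in electronic energy above the separated molecules at B3LYP-D3(BJ)/def2-SVP in the gas phase.

Two continuum checks belong on the board at this point. Going from the gas phase to the SMD (solvation model based on density) continuum model of toluene at B3LYP-D3(BJ)/def2-SVP, in electronic energy, raises the barrier, counted from the separated molecules, by 2.4 kcal/mol, and going from the gas phase to the SMD (solvation model based on density) continuum model of acetonitrile at B3LYP-D3(BJ)/def2-SVP, in electronic energy, raises the barrier, counted from the separated molecules, by 3.5 kcal/mol.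

Then we go to free energies. Level after level on the same structures (the saddle point and the minima on both sides, from B3LYP-D3(BJ)/def2-SVP), the barrier in free energy (low modes after Grimme, 1 atm) above the separated molecules in the gas phase reads 16.1 kcal/mol at B3LYP-D3(BJ)/def2-SVP, 15.0 kcal/mol at B3LYP-D3(BJ)/6-31G(d), 16.3 kcal/mol at M06-2X/6-31G(d), 18.3 kcal/mol at ωB97X-D/def2-SVP and 19.3 kcal/mol at ωB97M-V/def2-TZVP.

The blind forecast of 20.0 kcal/mol for the barrier in free energy (low modes after Grimme, 1 atm) above the separated molecules at ωB97M-V/def2-TZVP//B3LYP-D3(BJ)/def2-SVP in the gas phase turned out 0.7 kcal/mol too high, which counts as a hit.

What does each molecule pay on the way up? The electronic distortion energy of partner B at B3LYP-D3(BJ)/def2-SVP in the gas phase, 5.8 kcal/mol, is smaller than that of partner A, 10.2 kcal/mol. Against these two costs stands an electronic interaction energy of -14.1 kcal/mol between the two distorted partners at the transition state at B3LYP-D3(BJ)/def2-SVP in the gas phase.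

Next we ask about the frontier orbitals. The gap from the HOMO of partner B to the LUMO of partner A at B3LYP-D3(BJ)/def2-SVP, 7.3 eV, is larger than the gap from the HOMO of partner A to the LUMO of partner B at B3LYP-D3(BJ)/def2-SVP, 5.1 eV.

To count charge we need one more convention: by bond order is meant the Wiberg bond order in the IAO basis, by charge the IAO charge, at B3LYP-D3(BJ)/def2-SVP. Partner A has given up 0.14 e of charge at the transition state, and partner B has taken up 0.14 e of charge at the transition state. Atom by atom, we set -0.08 e on C4 at the reactant end of the path beside 0.07 e on C4 at the transition state. On the other partner we set -0.15 e on C5 at the reactant end of the path beside -0.20 e on C5 at the transition state.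

Now the geometry, one new bond at a time. The optimised structure has C4-C7 at 2.34 Å.

The forecast of 2.45 Å for C4-C7 turned out 0.11 Å too long, which counts as a hit.

Next on the board goes C8-C5 at 2.59 Å.

The forecast of 2.25 Å for C8-C5 turned out 0.34 Å too short.

Side by side, C4-C7 at the transition state, 2.34 Å, is shorter than C8-C5, 2.59 Å. The forecaster's guess that C8-C5 would be the shorter bond does not hold.

How far has each bond come? The bond order of C4-C7 at the transition state, 0.26, and that of C8-C5, 0.23, are about the same. The bonds inside the partners carry a bond order of 1.64 for C7-C5 at the transition state and a bond order of 1.44 for C8-N9. C4-C7 has made 26% of its change in bond order, and C8-C5 has made 23% of its change in bond order. On average the two forming bonds stand at 25% of their change in bond order.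

The blind forecast that the transition state would be central does not hold: the saddle point is early.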